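`CC(C)[CH2:3][c:2]1[n:8][o:1][c:7](=O)[o:5]1`

On the board we have a five-membered ring with an isobutyl group on it. The methylene carbon C3 of that group sits on the ring carbon C2. C2 is bonded to N8 and O5 in the ring, N8 is bonded to O1, and O1 and O5 are both bonded to C7, which also carries a carbonyl oxygen. The reaction as drawn is `CC(C)[CH2:3][c:2]1[n:8][o:1][c:7](=O)[o:5]1>>CC(C)[CH2:3][N:8]=[C:2]=[O:5].O=[C:7]=[O:1]`.

As drawn, from left to right, this step is a loss of carbon dioxide from a dioxazolone to an isocyanate (the Lossen type).

Reading across the arrow, C3-N8 forms. C3-C2, N8-O1 and C7-O5 break. On the right, C2 stands between N8 and O5, and C7 and O1 leave as carbon dioxide.

What would one expect from these structures alone? The forecaster reasoned that the isobutyl group had no special ability to stabilise positive charge at C3. It expected the shift to be not especially fast. The forecaster argued that the driving force from forming carbon dioxide and the isocyanate would be partly felt at the saddle point. It judged that these two points would fix a figure for the barrier. The forecaster pictured C3 loosening its hold on C2 before committing to N8. It expected C3-C2 to change earlier than C3-N8. The forecaster thought that ring opening at N8-O1 and C7-O5 would run ahead of the alkyl shift. It expected two stages along the path: the ring would open, then the group would migrate and carbon dioxide would depart. The forecaster concluded that the transition state would come while the migration was still beginning. It expected an early transition state.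

Now we turn to the calculation. For the energies, the level is B3LYP-D3(BJ)/def2-SVP in the gas phase and the energies are given in electronic energy, unless something else is named; a barrier is counted from the minimum at the reactant end of the path. Bond orders are Wiberg bond orders in the IAO basis.

Where does the transition state lie? The transition state lies at 39% of the stretch of the path in which the bonds change. We look at C3 and N8 there, and at the two ring bonds N8-O1 and C7-O5. At 39% of the stretch of the path in which the bonds change the electronic energy at B3LYP-D3(BJ)/def2-SVP in the gas phase is 38.3 kcal/mol above the minimum at the reactant end of the path, with C3-N8 at 2.19 Å (bond order 0.15), C3-C2 at 1.57 Å (0.82), N8-O1 at 1.94 Å (0.34), C7-O5 at 2.19 Å (0.17).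

The calculation gives a 42.0 kcal/mol barrier in electronic energy above the minimum at the reactant end of the path at ωB97M-V/def2-TZVP//B3LYP-D3(BJ)/def2-SVP in the gas phase, and next to it stands a 38.3 kcal/mol barrier in electronic energy above the minimum at the reactant end of the path at B3LYP-D3(BJ)/def2-SVP in the gas phase. The blind forecast of 37.0 kcal/mol for the barrier in electronic energy above the minimum at the reactant end of the path at B3LYP-D3(BJ)/def2-SVP in the gas phase lies 1.3 kcal/mol under the calculated value and counts as a hit. As to where the saddle point sits, the blind forecast that the transition state would be early does not hold: the four forming and breaking bonds have made 46% of their change in bond order at the transition state, on average: by that measure (under 40% early, over 60% late) it is central; where it lies on the way, in per cent of the stretch, is another measure.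

Do the bonds change together or one after the other? Along the path N8-O1 changes before C3-N8, and along the path C3-C2 lags behind C7-O5. The blind forecast that the path would run in two stages does not hold: the path has a single stage. For the migrating carbon C3, the forecast that C3-C2 would change before C3-N8 along the path has the numbers leaning in its favour: the bond orders put C3-C2 ahead, though not by enough on every measure for a firm call.

Next we look at C3-N8 and C3-C2. At 75% of the stretch of the path in which the bonds change the electronic energy at B3LYP-D3(BJ)/def2-SVP in the gas phase is 12.1 kcal/mol above the minimum at the reactant end of the path, with C3-N8 at 1.81 Å (bond order 0.62), C3-C2 at 1.88 Å (0.27), N8-O1 at 2.50 Å (0.01), C7-O5 at 2.52 Å (0.02).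

At 75% of that stretch the path is not yet at its end: the energy there lies 56.8 kcal/mol above the minimum at the product end of the path. The step comes out at a -44.7 kcal/mol reaction energy in electronic energy between the minima at the two ends of the path at B3LYP-D3(BJ)/def2-SVP in the gas phase.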